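The forecaster looked at `O(CC(F)(F)F)[C@@]([O-:10])(c1c(c(O)c(nc1/C=C/c1ccccc1)C)C(=O)C)[NH+:5]1CCCC1.c1cc[c:1]([nH:7]c1)=[O:6]>>c1(/C=C/c2c(c(c(c(n2)C)O)C(=O)C)[C@](OCC(F)(F)F)([N:5]2CCCC2)[OH:10])ccccc1.c1[n:7][c:1](ccc1)[OH:6]` and thought first that the pyridone could serve both ends at once. In kind, the step is a proton relay via 2-pyridone that turns a zwitterionic tetrahedral adduct into the neutral form. In the reactants the carbon bearing the trifluoroethoxy group also bears O10, with a negative formal charge, and N5, with a positive formal charge and H5. In the pyridone, H7 is bonded to N7 and O6 is double-bonded to C1. In the products the former H5 is on O6 and the former H7 is on O10, and neither N5 nor O10 carries a formal charge. Between the two sides the bonds O10-H7 and H5-O6 form, while N5-H5 and N7-H7 break.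

What has to be known? Two things: how high the barrier stands, and where H7 lies between N7 and O10 at the saddle point.

The forecaster reasoned that separated charge is costly in the gas phase. It reasoned that neutralising the charges should release much energy. The forecaster argued, mistakenly, that O10 would be a far stronger base than the deprotonated pyridone; the neighbouring ammonium and trifluoroethoxy groups make O10 much less basic than a simple alkoxide. It expected the barrier to be mainly the cost of compressing the cyclic arrangement and moving the light protons. For the transition state, the forecaster reasoned that the basicity it had assumed for the alkoxide would draw H7 strongly toward O10. It expected H7 to lie just past the midpoint, closer to O10 than to N7.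

Any height needs a frame: the scale is gas-phase electronic energy, from the minimum on the reactant side; at the start of the path the molecules lie together as a single complex. The origin of coordinates and energies is a neural network potential named OrbMol v2.

What is the energy balance of the step? The computation shows a reaction energy of 0.3 kcal/mol, from the first minimum to the last, where the products lie together as one complex. At this level, and between these minima, the large release of energy that the forecaster expected does not appear. And the barrier? This step has a 5.4 kcal/mol barrier. The blind forecast of 3.0 kcal/mol for the barrier proved 2.4 kcal/mol too low. The barrier counts from a single arrangement and conformer of the partners, and a lower one may exist.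

Now the transition state. The Wiberg bond orders are those of GFN2-xTB.

Take H5 on its nitrogen. The reactant has N5-H5 measuring 1.05 Å at the path's reactant end. The saddle point has N5-H5 at 1.10 Å in the transition structure and a bond order of 0.70 for N5-H5. How close is O6 to H5 in that structure? The optimised geometry shows an H5-O6 separation of 1.50 Å at the saddle point and a bond order of 0.18 for H5-O6. The product has H5-O6 at 1.00 Å at the path's end. And the carbon-oxygen bond of the pyridone? The transition state shows a bond order of 1.37 for O6-C1 in the transition structure.

Now H7, beginning on the nitrogen side. The reactant has N7-H7 measuring 1.04 Å at the reactant end of the path. The saddle point has a bond order of 0.36 for N7-H7 in the transition state and N7-H7 measuring 1.35 Å in the transition state. The forecast of 1.32 Å for N7-H7 was 0.03 Å too short.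

And on the oxygen side? The product has an O10-H7 length of 1.00 Å in the path's last minimum. The saddle point has a bond order of 0.50 for O10-H7 in the transition structure and O10-H7 measuring 1.15 Å in the transition state. The forecast of 1.15 Å for O10-H7 was right to the printed digit. The potential was trained to match ωB97M-V/def2-TZVPD. The energy of the saddle point was lowered by three tenths of a kcal/mol, a correction fitted to DFT on related steps. Zero-point energy is left out of the electronic energies, while a hydrogen moves in this step.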